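Take the reaction as drawn: `C[C:4]#[C:9]C.Cl[B:2](Cl)[Cl:7]>>C/[C:4](=[C:9](\C)[Cl:7])[B:2](Cl)Cl`. What sits at the reacting atoms? C4 and C9 each carry one methyl group, and B2 carries three chlorine atoms, Cl7 among them. The step drawn here, read from left to right, is a haloboration of an alkyne, boron and the halogen adding to one side over four centres. On the left you have two molecules: the alkyne, a chain of four carbons with the triple bond C4-C9 in the middle, and boron trichloride. On the right you have one molecule, an alkene with C4-C9 drawn as a double bond. Which bonds are new? You find two: C4-B2 and C9-Cl7. Which bond is gone? B2-Cl7 breaks: Cl7 passes from B2 to C9. What do you see at each end of the double bond? C4 bears a methyl group and a boron with two chlorine atoms, and C9 bears a methyl group and Cl7.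

Both levels are run on one set of geometries, from B3LYP-D3(BJ)/def2-SVP; by reaction energy is meant the difference between the separate, relaxed molecules of the two sides; all energies are electronic energies in the gas phase. From M06-2X/def2-TZVP to ωB97M-V/def2-TZVP this step's reaction energy goes from -11.4 kcal/mol to -13.3 kcal/mol: a shift of -1.9 kcal/mol. For this class (62 counted steps), the median shift is -1.2 kcal/mol and eight of ten fall between -1.7 kcal/mol and -0.5 kcal/mol; this step, one of those counted, lies under that span. On a further step of the class, take 1.2 kcal/mol off its reaction energy at M06-2X/def2-TZVP to estimate the one at ωB97M-V/def2-TZVP, give or take 0.7 kcal/mol, that span's farthest reach from its median; it is the shift's spread that the margin measures: how near either level comes to the true value is another matter. This step by the rule: -11.4 kcal/mol less 1.2 kcal/mol comes to -12.6 kcal/mol, against -13.3 kcal/mol at ωB97M-V/def2-TZVP; 0.7 kcal/mol apart, inside the margin; a step beyond the span's end nearer the median can still lie inside the margin, which is the span's longer side.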